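`Clc1ccc([CH:7]=[N+:2]=[N-:5])cc1.c1coc(C[C:9]#[CH:3])n1`

Look first at what sits on the reacting atoms. C7 carries one hydrogen and a chlorophenyl ring, and it is bonded to N2, which is bonded to the terminal N5. C3 is the alkyne end and carries only hydrogen. C9, its partner in the triple bond, carries a methylene group that leads to an oxazole ring. Here is the reaction: `Clc1ccc([CH:7]=[N+:2]=[N-:5])cc1.c1coc(C[C:9]#[CH:3])n1>>Clc1ccc([C@@H:7]2[N:2]=[N:5][C:9](Cc3ncco3)=[CH:3]2)cc1`. The step drawn here, read from left to right, is a 1,3-dipolar cycloaddition of a diazo compound to an alkyne. What must change? C7-C3 forms, N5-C9 forms, C7-N2 drops to a single bond, and C3-C9 drops to a double bond. The product holds a five-membered ring.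

What would you expect from these structures? The forecaster reasoned that the chlorophenyl ring would conjugate with the diazo unit. It reasoned that this would lower the energy of the reactant and raise the barrier slightly. The forecaster judged that the group on C9 would leave the alkyne unactivated. The forecaster reasoned that pi bonds would be traded for sigma bonds as a ring closes. That trade should make the step strongly exothermic. The lost aryl conjugation at C7 should give back some of that driving force.

How high is the barrier? Before any number, note that the level is ωB97M-V/def2-TZVP//B3LYP-D3(BJ)/def2-SVP in the gas phase, the energies are given in electronic energy and a barrier is counted from the separated molecules, unless something else is named. The calculation gives a barrier of 15.7 kcal/mol in electronic energy above the separated molecules at ωB97M-V/def2-TZVP//B3LYP-D3(BJ)/def2-SVP in the gas phase. The blind forecast of 16.0 kcal/mol for the barrier in electronic energy above the separated molecules at ωB97M-V/def2-TZVP//B3LYP-D3(BJ)/def2-SVP in the gas phase was 0.3 kcal/mol too high, which counts as a hit.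

Now change the kind of energy. Zero-point energy is the vibrational energy that a molecule keeps even in its lowest state. With that term you get a barrier of 16.4 kcal/mol in electronic energy with zero-point energy above the separated molecules at ωB97M-V/def2-TZVP//B3LYP-D3(BJ)/def2-SVP in the gas phase. Enthalpy brings a barrier of 16.2 kcal/mol in enthalpy above the separated molecules at ωB97M-V/def2-TZVP//B3LYP-D3(BJ)/def2-SVP in the gas phase. Free energy comes next, with a barrier of 28.3 kcal/mol in free energy (harmonic, 1 atm) above the separated molecules at ωB97M-V/def2-TZVP//B3LYP-D3(BJ)/def2-SVP in the gas phase. Change the treatment of the low modes and you arrive at a barrier of 30.0 kcal/mol in free energy (low modes after Grimme, 1 atm) above the separated molecules at ωB97M-V/def2-TZVP//B3LYP-D3(BJ)/def2-SVP in the gas phase. Change the standard state and the two treatments give a barrier of 26.5 kcal/mol in free energy (harmonic, 1 M) above the separated molecules at ωB97M-V/def2-TZVP//B3LYP-D3(BJ)/def2-SVP in the gas phase and a barrier of 28.1 kcal/mol in free energy (low modes after Grimme, 1 M) above the separated molecules at ωB97M-V/def2-TZVP//B3LYP-D3(BJ)/def2-SVP in the gas phase.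

From where do you count? So far the count has started at the separated molecules. Start from the complex of the two partners and you have a barrier of 20.6 kcal/mol in electronic energy above the complex of the two partners at ωB97M-V/def2-TZVP//B3LYP-D3(BJ)/def2-SVP in the gas phase. That zero also carries a barrier of 21.9 kcal/mol in free energy (low modes after Grimme, 1 atm) above the complex of the two partners at ωB97M-V/def2-TZVP//B3LYP-D3(BJ)/def2-SVP in the gas phase.

Where does the step lead? This path has a reaction energy that comes to -49.9 kcal/mol in electronic energy between the minima at the two ends of the path at ωB97M-V/def2-TZVP//B3LYP-D3(BJ)/def2-SVP in the gas phase. The geometry level has a reaction energy that comes to -43.8 kcal/mol in electronic energy between the minima at the two ends of the path at B3LYP-D3(BJ)/def2-SVP in the gas phase. The relaxed molecules give a reaction energy that comes to -55.6 kcal/mol in electronic energy between the separate, relaxed molecules of the two sides at ωB97M-V/def2-TZVP//B3LYP-D3(BJ)/def2-SVP in the gas phase. The blind forecast of -40.0 kcal/mol for the reaction energy in electronic energy between the separate, relaxed molecules of the two sides at ωB97M-V/def2-TZVP//B3LYP-D3(BJ)/def2-SVP in the gas phase was 15.6 kcal/mol too high.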